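`FC(F)(F)[C:2]#[N+:4][S-:5].C1C[C:3](=[O:1])CCO1`

A trifluoromethyl group sits on C2 and two methylene groups flank C3 in the step as drawn: `FC(F)(F)[C:2]#[N+:4][S-:5].C1C[C:3](=[O:1])CCO1>>FC(F)(F)[C:2]1=[N:4][S:5][C:3]2(CCOCC2)[O:1]1`. The step drawn here, read from left to right, is a 1,3-dipolar cycloaddition of a nitrile sulfide to a carbonyl group.

What are the two molecules on the left? The nitrile sulfide is a linear-drawn chain of C2, N4 and S5, in which N4 carries a positive formal charge and S5 a negative one. Its partner is a saturated cyclic ketone, a six-membered ring with one ring oxygen, and that oxygen stands two methylene groups away from C3 on either side. C3 is the carbonyl carbon and O1 the carbonyl oxygen.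

What stands on the right? The product is a neutral spiro compound, with no formal charges drawn. A new five-membered ring runs C2, N4, S5, C3, O1 and back to C2, and C3 is shared with the six-membered ring. C3 now has four single bonds, to O1, to S5 and to the two methylene carbons.

Which bonds differ between the two sides? Two bonds form, C2-O1 and S5-C3. No atom leaves either molecule. O1-C3 drops to a single bond, and C2-N4, drawn triple on the left, is drawn double on the right.

The comparison is of electronic energies in the gas phase; the geometries come from B3LYP-D3(BJ)/def2-SVP and stay the same at both levels; reaction energies are differences between the separate, relaxed molecules of the two sides.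

The reaction energy of this step is -39.0 kcal/mol at B3LYP-D3(BJ)/def2-SVP, -35.6 kcal/mol at B3LYP-D3(BJ)/def2-TZVP; that is a shift of +3.4 kcal/mol.

Over 63 counted steps of this class, the median shift is +2.9 kcal/mol, with eight of ten between +2.2 kcal/mol and +3.5 kcal/mol; this step, one of those counted, lies inside that span.

As to a further step of the class, add 2.9 kcal/mol to the value at B3LYP-D3(BJ)/def2-SVP, and the result estimates its reaction energy at B3LYP-D3(BJ)/def2-TZVP, usually to within 0.7 kcal/mol, that span's farthest reach from its median; it is the shift's spread that the margin measures: how near either level comes to the true value is another matter.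

This step by the rule: -39.0 kcal/mol plus 2.9 kcal/mol comes to -36.1 kcal/mol; the value computed at B3LYP-D3(BJ)/def2-TZVP is -35.6 kcal/mol; 0.5 kcal/mol apart, inside the margin.

How often such an estimate holds was counted on some computed cases of the class; for further cases it may hold less often.

This step's reaction energy is better taken from ωB97M-V/def2-TZVP, which on the same geometries gives -47.8 kcal/mol.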